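Student: When someone quotes the barrier of this cycloaddition, which number do they mean?

Tutor: Let us start with the two molecules as drawn, `CC(=O)[N-:2][N+:8](C)=[CH2:7]` and `CCO[C:6]#[CH:1]`. In the first, N2 carries a formal negative charge and an acetyl group. Its neighbour N8 carries the positive charge and a methyl group, and it is doubly bonded to the methylene carbon C7. In the second, C6 bears the ethoxy group and C1 bears only a hydrogen. The new bonds C7-C6 and N2-C1 form, so a five-membered ring closes in `CCO[C:6]1=[CH:1][N:2](C(C)=O)[N:8](C)[CH2:7]1`. C7-N8 drops to a single bond, and C6-C1 goes from triple to double.

A forecaster who saw only these structures reasoned that the acetyl group would pull electron density out of the dipole and leave C7 as its most electron-poor site. It reasoned that the ethoxy group would push density toward C1 and leave C6 comparatively poor. The pairing of C7 with C6 should then be imperfectly matched, and the forecaster expected a barrier somewhat above that of a well-matched pair. For the reaction energy, the forecaster argued that trading one pi bond of the alkyne and the delocalised dipole for two sigma bonds should release a good deal of energy.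

Now a convention is needed: unless something else is named, an energy here is an electronic energy at ωB97M-V/def2-TZVP on geometries from B3LYP-D3(BJ)/def2-SVP in the gas phase, and a barrier is counted from the separated molecules. For this saddle point the calculation finds a barrier in electronic energy above the separated molecules at ωB97M-V/def2-TZVP//B3LYP-D3(BJ)/def2-SVP in the gas phase that comes to 13.3 kcal/mol. On the height of the climb, the blind forecast of 17.0 kcal/mol for the barrier in electronic energy above the separated molecules at ωB97M-V/def2-TZVP//B3LYP-D3(BJ)/def2-SVP in the gas phase was 3.7 kcal/mol too high. The blind forecast of -40.0 kcal/mol for the reaction energy in electronic energy between the separate, relaxed molecules of the two sides at ωB97M-V/def2-TZVP//B3LYP-D3(BJ)/def2-SVP in the gas phase was 30.6 kcal/mol too high.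

Next we change the kind of energy, one step at a time. With vibrations included, going from electronic energy to electronic energy with zero-point energy at B3LYP-D3(BJ)/def2-SVP in the gas phase moves the barrier, counted from the separated molecules, by 0.7 kcal/mol, which counts as about the same. Likewise, going from electronic energy to enthalpy at B3LYP-D3(BJ)/def2-SVP in the gas phase moves the barrier, counted from the separated molecules, by 0.4 kcal/mol, which counts as about the same. The next step is the free energy, where going from electronic energy to free energy (harmonic, 1 atm) at B3LYP-D3(BJ)/def2-SVP in the gas phase raises the barrier, counted from the separated molecules, by 13.3 kcal/mol. The treatment of low modes after Grimme gives each vibration an entropy between that of a harmonic oscillator and that of a free rotor, closer to the rotor the softer the vibration, while zero-point energy and enthalpy stay harmonic. Treated in this way, the same saddle point has a barrier in free energy (low modes after Grimme, 1 atm) above the separated molecules at ωB97M-V/def2-TZVP//B3LYP-D3(BJ)/def2-SVP in the gas phase that comes to 27.2 kcal/mol. Changing the standard state of the harmonic value leads to a barrier in free energy (harmonic, 1 M) above the separated molecules at ωB97M-V/def2-TZVP//B3LYP-D3(BJ)/def2-SVP in the gas phase that comes to 24.7 kcal/mol.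

The last thing to vary is the level of theory on unchanged geometries: with the saddle point and the minima on both sides kept as optimised at B3LYP-D3(BJ)/def2-SVP, the barrier in electronic energy above the separated molecules in the gas phase comes to 8.4 kcal/mol at B3LYP-D3(BJ)/def2-SVP, 14.1 kcal/mol at M06-2X/def2-TZVP, 14.6 kcal/mol at ωB97X-D/def2-TZVP and 13.3 kcal/mol at ωB97M-V/def2-TZVP.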